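`C/[CH:5]=[C:3](/NO)[C-:1]=[NH2+:7]`

Student: If a paper quotes a barrier for this ring closure, how far does that number move when the level of theory is changed?

Tutor: Let us begin with the bonds. One bond has to be made: C5-C1 forms, and it joins the methyl-bearing alkene carbon C5 to the carbon C1 that carries the formal negative charge. Nothing on the list breaks. In the reactant `C/[CH:5]=[C:3](/NO)[C-:1]=[NH2+:7]`, C1 is drawn with a double bond to N7, the nitrogen with the formal positive charge, and C1-N7 drops to a single bond in the product. C3 holds the hydroxyamino group and lies between C5 and C1. As drawn, C3-C1 rises to a double bond, while C5-C3 drops to a single bond. C5 and C1 are both attached to C3, so the new bond closes a ring of three carbons, and the product `C[CH:5]1[C:1]([NH2:7])=[C:3]1NO` carries no formal charges. At the saddle point the reacting atoms form a ring of three atoms.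

Before any energy, a word on the convention: unless something else is named, an energy here is an electronic energy at B3LYP-D3(BJ)/def2-SVP in the gas phase, and a barrier is counted from the minimum at the reactant end of the path. The saddle point and the minima on both sides were optimised there, and every other level is a single point on those structures.

Two questions are open. How high is the climb from the reactant minimum at each level? And how high does the product end lie?

For the climb, with the saddle point and the minima on both sides kept as optimised at B3LYP-D3(BJ)/def2-SVP, the barrier in electronic energy above the minimum at the reactant end of the path in the gas phase comes to 23.6 kcal/mol at B3LYP-D3(BJ)/def2-SVP, 23.0 kcal/mol at B3LYP/def2-SVP, 24.4 kcal/mol at M06-2X/def2-TZVP and 25.2 kcal/mol at ωB97M-V/def2-TZVP.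

Now the two ends of the path. At the geometry's own level the calculation finds a reaction energy in electronic energy between the minima at the two ends of the path at B3LYP-D3(BJ)/def2-SVP in the gas phase that comes to 3.8 kcal/mol. Next in the series stands a reaction energy in electronic energy between the minima at the two ends of the path at B3LYP/def2-SVP//B3LYP-D3(BJ)/def2-SVP in the gas phase that comes to 2.9 kcal/mol. The third level in the series gives a reaction energy in electronic energy between the minima at the two ends of the path at M06-2X/def2-TZVP//B3LYP-D3(BJ)/def2-SVP in the gas phase that comes to 0.6 kcal/mol. The fourth yields a reaction energy in electronic energy between the minima at the two ends of the path at ωB97M-V/def2-TZVP//B3LYP-D3(BJ)/def2-SVP in the gas phase that comes to 4.3 kcal/mol.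

That brings us back to what you asked, the shifts of the barrier, in the same order of levels. To start, set against B3LYP-D3(BJ)/def2-SVP, B3LYP/def2-SVP//B3LYP-D3(BJ)/def2-SVP moves the barrier, counted from the minimum at the reactant end of the path, by 0.6 kcal/mol, which counts as about the same, both in electronic energy in the gas phase. Then, set against B3LYP-D3(BJ)/def2-SVP, M06-2X/def2-TZVP//B3LYP-D3(BJ)/def2-SVP moves the barrier, counted from the minimum at the reactant end of the path, by 0.7 kcal/mol, which counts as about the same, both in electronic energy in the gas phase. Finally, set against B3LYP-D3(BJ)/def2-SVP, ωB97M-V/def2-TZVP//B3LYP-D3(BJ)/def2-SVP raises the barrier, counted from the minimum at the reactant end of the path, by 1.6 kcal/mol, both in electronic energy in the gas phase.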